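`Cl/[CH:2]=[CH:6]/[CH:4]=[CH2:9].CN(C)C(=O)C[CH:1]=[O:3]`

How far does the barrier of this step differ from one level of theory to another?

The two bonds to be made are C9-C1 and C2-O3, in this reaction: `Cl/[CH:2]=[CH:6]/[CH:4]=[CH2:9].CN(C)C(=O)C[CH:1]=[O:3]>>CN(C)C(=O)C[C@H:1]1[CH2:9][CH:4]=[CH:6][C@@H:2](Cl)[O:3]1`. Read the labels with care. C9 is the methylene end of the diene, and C2 is its other end, the carbon that bears the chlorine. C1 is the aldehyde carbon and O3 is the aldehyde oxygen. On the way to the product, C1-O3 drops to a single bond, C9-C4 and C6-C2 each drop to a single bond, and C4-C6 rises to a double bond. The drawn product holds a six-membered ring of C1, C9, C4, C6, C2 and O3, with the chlorine on C2 and the dimethylamide group joined to C1 through a methylene carbon.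

As drawn, from left to right, this step is a hetero-Diels-Alder reaction of a diene with a heterodienophile.

The saddle point has an endo shape, and there the reacting atoms form a ring of six atoms. That saddle point and the minima on both sides were optimised at B3LYP-D3(BJ)/def2-SVP. Every other level is a single point: the energy is evaluated anew on those same structures. Two questions are open. Which way does each level shift the barrier, and how high does the barrier stand at each one?

Unless the sentence names something else, read every energy as electronic energy at B3LYP-D3(BJ)/def2-SVP in the gas phase and every barrier as measured from the separated molecules.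

Begin with a change of basis set alone. For that change, going from B3LYP-D3(BJ)/def2-SVP to B3LYP-D3(BJ)/def2-TZVP//B3LYP-D3(BJ)/def2-SVP, in electronic energy in the gas phase, raises the barrier, counted from the separated molecules, by 4.1 kcal/mol. Now keep the basis set and change the functional. For that change, going from B3LYP-D3(BJ)/def2-SVP to PBE0-D3(BJ)/def2-SVP//B3LYP-D3(BJ)/def2-SVP, in electronic energy in the gas phase, lowers the barrier, counted from the separated molecules, by 2.2 kcal/mol. The remaining level differs in both functional and basis set. For that pair of changes, going from B3LYP-D3(BJ)/def2-SVP to ωB97M-V/def2-TZVP//B3LYP-D3(BJ)/def2-SVP, in electronic energy in the gas phase, raises the barrier, counted from the separated molecules, by 5.4 kcal/mol.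

Now the barriers themselves, in the same order. The starting point is a barrier that comes to 18.1 kcal/mol above the separated molecules, in electronic energy at B3LYP-D3(BJ)/def2-SVP in the gas phase. With the new basis set, the step has a barrier that comes to 22.2 kcal/mol above the separated molecules, in electronic energy at B3LYP-D3(BJ)/def2-TZVP//B3LYP-D3(BJ)/def2-SVP in the gas phase. With the new functional, the step has a barrier that comes to 15.9 kcal/mol above the separated molecules, in electronic energy at PBE0-D3(BJ)/def2-SVP//B3LYP-D3(BJ)/def2-SVP in the gas phase. With both changed, the step has a barrier that comes to 23.5 kcal/mol above the separated molecules, in electronic energy at ωB97M-V/def2-TZVP//B3LYP-D3(BJ)/def2-SVP in the gas phase.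

What about the two ends of the step, the separate reactants and the separate product? The same four levels apply, in the same order. The starting point here is a reaction energy of -33.4 kcal/mol between the separate, relaxed molecules of the two sides, in electronic energy at B3LYP-D3(BJ)/def2-SVP in the gas phase. With the new basis set, the step shows a reaction energy of -25.4 kcal/mol between the separate, relaxed molecules of the two sides, in electronic energy at B3LYP-D3(BJ)/def2-TZVP//B3LYP-D3(BJ)/def2-SVP in the gas phase. With the new functional, the step shows a reaction energy of -41.3 kcal/mol between the separate, relaxed molecules of the two sides, in electronic energy at PBE0-D3(BJ)/def2-SVP//B3LYP-D3(BJ)/def2-SVP in the gas phase. With both changed, the step shows a reaction energy of -32.8 kcal/mol between the separate, relaxed molecules of the two sides, in electronic energy at ωB97M-V/def2-TZVP//B3LYP-D3(BJ)/def2-SVP in the gas phase.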